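Question: which bonds change in `CO[C@:3]12C(C)(C)[C@H](OC(C)=O)[C@H:8]([N:2]=[N:5]1)[N:7]=[N:6]2>>CO[C:3]1=[N:5][N:2]=[CH:8][C@@H](OC(C)=O)C1(C)C.[N:7]#[N:6]`, and between which labelled atoms? As drawn, from left to right, this step is a retro-Diels-Alder loss of dinitrogen from the bridged adduct of an azine and an alkene or allene. C3-N6 and N7-C8 have to break, and no new bond has to be made between atoms that are unbonded in the reactant; every other change is a change of order in a bond already drawn. The reactant `CO[C@:3]12[N:5]=[N:2][C@H:8]([N:7]=[N:6]1)[C@@H](OC(C)=O)C2(C)C` is a bicycle with C3 and C8 as its bridgeheads, linked by three bridges of two atoms each, and any two of these bridges close a six-membered ring. One bridge is N2-N5, drawn double, with N5 on C3 and N2 on C8. The second is N6-N7, also drawn double, with N6 on C3 and N7 on C8. The third consists of two saturated carbons: the one on C3 carries two methyl groups, and the one on C8 carries an acetoxy group and a hydrogen. Beyond its three ring bonds, C3 bears a methoxy group, and C8 bears a hydrogen. N6 and N7 leave as dinitrogen, `N#N`, with a triple bond between them. In `CO[C:3]1=[N:5][N:2]=[CH:8][C@@H](OC(C)=O)C1(C)C`, a single six-membered ring remains: C3-N5 rises to a double bond, C8-N2 rises to a double bond, and N2-N5 drops to a single bond. C3 now bears the methoxy group on a ring double bond, and C8 bears its hydrogen on another. In this class one molecule passes through the saddle point; level, geometries and harmonic frequencies: B3LYP-D3(BJ)/def2-SVP, gas phase; both barriers count from the reactant at its lowest located minimum. To the electronic barrier is added the change in zero-point energy, the energy that a molecule's vibrations keep even at absolute zero. This step has an electronic barrier of 6.3 kcal/mol; with zero-point energy it stands at 5.0 kcal/mol: a correction of -1.3 kcal/mol. Four in five corrections among 562 counted steps of this class fall between -2.0 kcal/mol and -1.7 kcal/mol; the median is -1.9 kcal/mol; the step told here lies over that range. Expect a further step's barrier with zero-point energy to be its electronic barrier less 1.9 kcal/mol, with a margin of 0.2 kcal/mol, as in at least four of five counted steps of the class. Tried on this step: 6.3 kcal/mol with 1.9 kcal/mol taken off comes to 4.4 kcal/mol; the calculation gives 5.0 kcal/mol: 0.6 kcal/mol off, outside the margin.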